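`[CH2:1]=[CH:6][CH:7]=[CH2:5].CS(=O)(=O)/[CH:3]=[CH:9]/C>>CS(=O)(=O)[C@@H:3]1[CH2:5][CH:7]=[CH:6][CH2:1][C@H:9]1C`

`[CH2:1]=[CH:6][CH:7]=[CH2:5].C/[CH:9]=[CH:3]/C=O>>C[C@H:9]1[CH2:1][CH:6]=[CH:7][CH2:5][C@@H:3]1C=O`

As drawn, from left to right, either reaction is a Diels-Alder reaction.

Same in both the methylsulfonyl member and the formyl member: the diene is butadiene, a chain of four carbons running C1, C6, C7, C5, with a double bond at each end. Its partner is an alkene with the double bond C9-C3, its two substituents trans across that bond, and C9 carries a methyl group in both. In either reaction C1-C9 forms and C5-C3 forms, two new bonds joining the diene's end carbons to the alkene carbons. No bond breaks outright. C1-C6 drops to a single bond, C7-C5 drops to a single bond, C9-C3 drops to a single bond, and C6-C7 rises to a double bond.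

The one change is the group on C3. The methylsulfonyl member has a sulfur there, bearing two oxygens and a methyl; the formyl member has a carbon double-bonded to oxygen and bearing a hydrogen. Either way the group sits directly on an atom that takes a new bond. Each product is a cyclohexene: a six-membered ring of C1, C6, C7, C5, C3 and C9, with its double bond at C6-C7, the methyl on C9 and the member's group on the neighbouring C3.

No structure is optimised anew in the solvent model: the geometries are the gas-phase ones; the two barriers have one kind of zero: the separated molecules; a gap is called only where it is larger than 1.0 kcal/mol; electronic energy and the level B3LYP-D3(BJ)/def2-SVP hold for every barrier here.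

In the gas phase the barrier is 10.5 kcal/mol for the methylsulfonyl member and 12.5 kcal/mol for the formyl member: the two lie 2.0 kcal/mol apart, and the methylsulfonyl member has the lower barrier.

For the methylsulfonyl member the barrier in a conductor-like polarizable continuum model of toluene is 11.4 kcal/mol, for the formyl member it is 12.9 kcal/mol; the methylsulfonyl member's is the lower by 1.5 kcal/mol.

The methylsulfonyl member's barrier moves by +0.9 kcal/mol from the gas phase to the conductor-like model of toluene, the formyl member's by +0.4 kcal/mol; the formyl member's barrier less the methylsulfonyl member's makes a gap of +2.0 kcal/mol before the change and of +1.5 kcal/mol after, a move of 0.5 kcal/mol.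

Across 3,493 counted pairs of 3,736 reactions in this class, the sizes of the moves have these medians: 0.4 kcal/mol for a barrier, 0.2 kcal/mol for a gap; for eight of ten gaps the move is 0.5 kcal/mol or less; of the 2,041 pairs whose gap is called in the gas phase, the order is kept in the conductor-like model of toluene by 1,891, turned round by none and too close to call for 150; the count holds this pair too.

When a further pair of the class is taken up, the estimate of the gap in the conductor-like model of toluene is the gap in the gas phase, to within 0.5 kcal/mol in eight cases of ten; the barriers themselves move at least twice as far: 0.4 kcal/mol in the median against 0.2 kcal/mol; these numbers leave aside how near the continuum model comes to the truth.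

This pair's gap moves by 0.5 kcal/mol, within the 0.5 kcal/mol that eight of ten keep; the methylsulfonyl member has the lower barrier in the gas phase and in the conductor-like model of toluene alike: the order holds.

How often such an estimate holds was counted on some computed cases of the class; for further cases it may hold less often.

Each member's transition state is the endo one; the exo paths are not compared here. The gas-phase barriers are better taken from ωB97M-V/def2-TZVP, which on the same geometries gives 19.2 kcal/mol for the methylsulfonyl member and 19.2 kcal/mol for the formyl member. By those values the two barriers are too close to rank. In toluene, by the same solvent shifts as above, they become 20.1 kcal/mol for the methylsulfonyl member and 19.6 kcal/mol for the formyl member, so there the two barriers are too close to rank.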